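The question: what does the transition state of the rearrangement `C[C:3](C)=[N:5][N:6](C)[CH:7]=O>>C[C:3](C)(/[N:5]=[N:6]/C)[CH:7]=O` look like, and how high is its barrier?

On seeing the two structures, the forecaster pictured an intramolecular migration of the formyl group from N6 to C3 across the carbon-nitrogen-nitrogen unit. As drawn, C7 is bonded to N6 in the reactant and to C3 in the product. C3-C7 forms and N6-C7 breaks. The double bond drawn between C3 and N5 in the reactant stands between N5 and N6 in the product, and C3 ends up as a quaternary carbon that carries the aldehyde group. The reacting atoms C3, N5, N6 and C7 make a ring of four atoms at the transition state.

The forecaster reasoned that the geometry would force C7 to bridge its old and new partners in that small ring. The forecaster argued that the carbonyl of the migrating group could lend its pi system and the oxygen lone pair to the reorganizing electrons, but it thought that this would leave the cost of the small ring in place. The forecaster reasoned that the two methyl groups on C3 would raise the price of the new bond at a center becoming fully substituted. The forecaster argued that the amide linkage should be expensive to rupture because the nitrogen lone pair would be delocalized into the carbonyl. The forecaster judged that the azo group would offer only a partial repayment. The forecaster concluded that these groups would point the same way, toward a costly step.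

For the transition state, the forecaster expected the breaking N6-C7 bond to be somewhat less elongated than the forming C3-C7 bond. The forecaster reasoned that carbon-carbon bonds should form at long range and that the quaternary center should resist close approach. The forecaster judged that bond making and bond breaking should be comparably advanced and that the energy balance should not lean strongly either way. The forecaster concluded that the transition state should be central.

The first matter for the calculation is the height of the climb. The level is ωB97M-V/def2-TZVP//B3LYP-D3(BJ)/def2-SVP in the gas phase and the energies are given in electronic energy, unless something else is named; a barrier is counted from the minimum at the reactant end of the path. The calculation gives a barrier of 73.5 kcal/mol in electronic energy above the minimum at the reactant end of the path at ωB97M-V/def2-TZVP//B3LYP-D3(BJ)/def2-SVP in the gas phase. The blind forecast of 39.0 kcal/mol for the barrier in electronic energy above the minimum at the reactant end of the path at ωB97M-V/def2-TZVP//B3LYP-D3(BJ)/def2-SVP in the gas phase came out 34.5 kcal/mol too low. The whole step carries a reaction energy in electronic energy between the minima at the two ends of the path at ωB97M-V/def2-TZVP//B3LYP-D3(BJ)/def2-SVP in the gas phase that comes to 16.0 kcal/mol. At this level, the energy balance leans further uphill than the forecaster expected.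

Next comes the shape of the path. The path runs in one stage, and its saddle point has a single imaginary frequency of 662i cm-1. C3-C7 makes up 81% of the stretching of the two forming and breaking bonds in the imaginary mode, while N6-C7 makes up 19% of the stretching of the two forming and breaking bonds in the imaginary mode.

Now the two distances. The new bond is C3-C7 measuring 1.53 Å at the product end of the path. The optimised saddle geometry has C3-C7 measuring 2.03 Å at the transition state. The forecast of 2.10 Å for C3-C7 came out 0.07 Å too long, which counts as a hit. The bond that breaks is N6-C7 measuring 1.37 Å at the reactant end of the path. At the saddle point the structure shows N6-C7 measuring 1.58 Å at the transition state. The forecast of 1.95 Å for N6-C7 came out 0.37 Å too long.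

The electrons are the next matter. Bond orders are Wiberg bond orders in the IAO basis and charges are IAO charges, at B3LYP-D3(BJ)/def2-SVP. For the carbon that receives the formyl group, the calculation pairs C3 with a charge of 0.20 e at the reactant end of the path with C3 with a charge of 0.03 e at the transition state. At the nitrogen that held the formyl group, the pair is N6 with a charge of -0.08 e at the reactant end of the path and N6 with a charge of 0.03 e at the transition state. The migrating carbon has C7 with a charge of 0.28 e at the reactant end of the path and C7 with a charge of 0.23 e at the transition state.

The bond orders at the saddle point give C3-C7 with a bond order of 0.43 and N6-C7 with a bond order of 0.77. The carbon-nitrogen-nitrogen unit contributes N6-N5 with a bond order of 1.55 and C3-N5 with a bond order of 1.20. C3-C7 stands at 45% of its change in bond order, and N6-C7 stands at 36% of its change in bond order. On average the two forming and breaking bonds stand at 41% of their change in bond order. As for the position of the saddle point on the path, the blind forecast that the transition state would be central holds: the transition state is central.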